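Notes to self on a four-centre exchange. What the forecaster could see: the two reactants `CO` and `[H]/N=C\CC`, the two products `CC` and `[H]/N=C\OC`, the list of bonds that change, and the method. What it could not see: any number of the calculation, be it energy, length or bond order.

With labels the step is `C[OH:7].[H]/N=[CH:8]\[CH2:4]C>>C[CH3:4].[H]/N=[CH:8]\[O:7]C`. Reading the drawing: H7 sits on O7 of the alcohol, and C4 is the methylene carbon bonded to the imine carbon C8. In the products the former H7 is on C4, which gives ethane, and O7 is on C8. C4-H7 forms and C8-O7 forms. O7-H7 breaks and C4-C8 breaks. The four reacting atoms H7, O7, C8 and C4 make a ring of four at the transition state.

Now the forecast. The forecaster pictured a single ring-shaped transition state in which two sigma bonds are given up and two are made. It reasoned that such a ring suits the orbitals poorly, since the hydrogen would have to shift at a bent angle between an oxygen and a saturated carbon. The forecaster thought that a saturated carbon would be a poor partner for taking up hydrogen in a tight ring. It reasoned that cleaving a strong carbon-carbon bond in this manner should cost a lot of energy. The forecaster judged that the groups would give only some help: the nitrogen next to C8 and the incoming oxygen lone pair should stabilise charge developing on C8. The forecaster thought that the methyl group on C4 would do little for the departing carbon fragment. On the energy balance the forecaster argued that the bonds traded should roughly cancel, so the two sides would lie close in energy. The forecaster inferred that the transition state should therefore be central, with the carbon-carbon bond stretched beyond its normal length and the carbon-oxygen bond long but clearly forming.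

Next the calculation, geometry before energy. The saddle point shows C4-H7 at 1.40 Å and C8-O7 at 1.86 Å and O7-H7 at 1.22 Å and C4-C8 at 2.13 Å at the transition state. For the electronic side, a convention I need to keep in mind: charges are IAO charges and bond orders are Wiberg bond orders in the IAO basis, at B3LYP-D3(BJ)/def2-SVP on the data set's geometries. The two forming bonds come out as C4-H7 with a bond order of 0.36 at the transition state and C8-O7 with a bond order of 0.43. For the two breaking bonds: the bond order of O7-H7 at the transition state, 0.40, and that of C4-C8, 0.36, are about the same. On how much of its change each carbon-centred bond has made: C4-C8 has made 65% of its change in bond order at the transition state, and C8-O7 has made 40% of its change in bond order. Over the whole ring, the four forming and breaking bonds have made 49% of their change in bond order on average. The charges in the ring alternate in sign: the calculation gives a charge of 0.29 e on H7 and a charge of -0.49 e on O7, then a charge of 0.18 e on C8 and a charge of -0.44 e on C4.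

Now the energies, and the convention for them: unless something else is named, an energy here is an electronic energy at B3LYP-D3/TZVP in the gas phase, and a barrier is counted from the separate reactants, each as the data set optimised it on its own. The energies are the RGD1 data set's own, at B3LYP-D3/TZVP; the set assigned the saddle point to this reaction with a trained classifier and reports no path followed from it at a DFT level; bond orders and charges are ours, at B3LYP-D3(BJ)/def2-SVP on the data set's geometries. For the forward direction the calculation gives a barrier of 78.8 kcal/mol in electronic energy at B3LYP-D3/TZVP in the gas phase (above the separate reactants, each as the data set optimised it on its own). Between the two sides it gives a -6.8 kcal/mol reaction energy in electronic energy at B3LYP-D3/TZVP in the gas phase (between the molecules of the two sides, each as the data set optimised it on its own). For the way back it gives a reverse barrier in electronic energy at B3LYP-D3/TZVP in the gas phase (above the separate products, each as the data set optimised it on its own) that comes to 85.6 kcal/mol.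

The verdicts, item by item. On the look of the transition state: the blind forecast that the transition state would be central holds: the saddle point is central. On the breaking carbon-carbon bond: the blind forecast of 2.10 Å for C4-C8 at the transition state came out 0.03 Å too short, which counts as a hit. On the forming carbon-oxygen bond: the forecast of 1.95 Å for C8-O7 came out 0.09 Å too long, which counts as a hit. On the height of the barrier: the blind forecast of 68.0 kcal/mol for the barrier in electronic energy at B3LYP-D3/TZVP in the gas phase (above the separate reactants, each as the data set optimised it on its own) came out 10.8 kcal/mol too low.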